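Question: how high is the barrier for the loss of ethane from `C[CH2:9][CH2:1][O:3]C(N)=O`, and how does the number depend on the level at which it is evaluated?

Answer. The bonds come before anything else. C9-C1 breaks, C1-H1 breaks, and C9-H1 forms. With its labels the reactant is `C[CH2:9][CH2:1][O:3]C(N)=O`: C1 is the methylene carbon bonded to the carbamate oxygen O3, H1 is a hydrogen on C1, and C9 is the neighbouring methylene carbon, which carries the terminal methyl group. The whole step reads `C[CH2:9][CH2:1][O:3]C(N)=O>>NC(=O)[O+:3]=[CH-:1].C[CH3:9]`. H1 leaves C1 and ends on C9 while C9 is cut away from C1, so the ethyl group departs with the former H1 as ethane, `C[CH3:9]`. What remains is `NC(=O)[O+:3]=[CH-:1]`, drawn with a negative formal charge on C1 and a positive one on O3, and C1-O3 rises to a double bond in the drawing. At the saddle point C1, H1 and C9 form a ring of three atoms, and C1-O3 lies outside that ring.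

The saddle point and the minima on both sides of it were optimised at B3LYP-D3(BJ)/def2-SVP in the gas phase; every other level named below is a single point on those geometries. As a convention for what comes next, unless something else is named, an energy here is an electronic energy at B3LYP-D3(BJ)/def2-SVP in the gas phase, and a barrier is counted from the minimum at the reactant end of the path.

How high does the saddle point stand above the reactant, and where does the product end of the path lie? For the climb the calculation finds a 90.5 kcal/mol barrier in electronic energy above the minimum at the reactant end of the path at B3LYP-D3(BJ)/def2-SVP in the gas phase. The two ends of the path are separated by a reaction energy of 82.2 kcal/mol in electronic energy between the minima at the two ends of the path at B3LYP-D3(BJ)/def2-SVP in the gas phase.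

What does the dispersion term contribute? Taking it away leaves a 90.3 kcal/mol barrier in electronic energy above the minimum at the reactant end of the path at B3LYP/def2-SVP//B3LYP-D3(BJ)/def2-SVP in the gas phase. Stated as a shift, at B3LYP-D3(BJ)/def2-SVP, in electronic energy, the D3(BJ) dispersion term moves the barrier, counted from the minimum at the reactant end of the path, by 0.2 kcal/mol, which counts as about the same. The same level has a reaction energy of 81.7 kcal/mol in electronic energy between the minima at the two ends of the path at B3LYP/def2-SVP//B3LYP-D3(BJ)/def2-SVP in the gas phase.

What comes out at the next level, on the same geometries? It yields a 94.7 kcal/mol barrier in electronic energy above the minimum at the reactant end of the path at M06-2X/def2-TZVP//B3LYP-D3(BJ)/def2-SVP in the gas phase. Against the geometry's own level, in electronic energy in the gas phase, the change from B3LYP-D3(BJ)/def2-SVP to M06-2X/def2-TZVP//B3LYP-D3(BJ)/def2-SVP raises the barrier, counted from the minimum at the reactant end of the path, by 4.2 kcal/mol. The ends of the path are then set apart by a reaction energy of 83.2 kcal/mol in electronic energy between the minima at the two ends of the path at M06-2X/def2-TZVP//B3LYP-D3(BJ)/def2-SVP in the gas phase.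

And at the remaining level? Between the two end minima it places a reaction energy of 81.1 kcal/mol in electronic energy between the minima at the two ends of the path at ωB97M-V/def2-TZVP//B3LYP-D3(BJ)/def2-SVP in the gas phase. On the same geometries the climb comes out as a 93.9 kcal/mol barrier in electronic energy above the minimum at the reactant end of the path at ωB97M-V/def2-TZVP//B3LYP-D3(BJ)/def2-SVP in the gas phase. Set beside the level of the geometry, in electronic energy in the gas phase, the change from B3LYP-D3(BJ)/def2-SVP to ωB97M-V/def2-TZVP//B3LYP-D3(BJ)/def2-SVP raises the barrier, counted from the minimum at the reactant end of the path, by 3.4 kcal/mol.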